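`Cl[c:3]1o[cH:2][cH:8][cH:7]1.N#C/[CH:4]=[CH:5]\C#N`

Two new bonds have to be made: C3-C4 forms and C2-C5 forms. No bond of the drawn structures is given up entirely. The partners are the chlorinated furan `Cl[c:3]1o[cH:2][cH:8][cH:7]1` and the alkene `N#C/[CH:4]=[CH:5]\C#N`, which bears a cyano group at each end.

What happens to the bonds around the new ones? In the furan, C3-C7 drops to a single bond and C8-C2 drops to a single bond, while C7-C8 rises to a double bond. In the alkene, C4-C5 drops to a single bond. C3 carries the chlorine and is joined to the ring oxygen, and C2 is joined to that same oxygen, so the oxygen ends up as a bridge in the product `N#C[C@H:4]1[C@@:3]2(Cl)O[C@H:2]([CH:8]=[CH:7]2)[C@H:5]1C#N`.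

What does the saddle point look like? There the reacting atoms C3, C4, C5, C2, C8 and C7 form a ring of six atoms, and the approach is exo.

How high is the barrier, and where does the product lie? For all energies that come now, the level is B3LYP-D3(BJ)/def2-SVP in the gas phase and the energies are given in electronic energy, unless something else is named; a barrier is counted from the separated molecules. On its own geometries the calculation finds a barrier of 15.6 kcal/mol in electronic energy above the separated molecules at B3LYP-D3(BJ)/def2-SVP in the gas phase. The balance of the step is a -6.5 kcal/mol reaction energy in electronic energy between the separate, relaxed molecules of the two sides at B3LYP-D3(BJ)/def2-SVP in the gas phase.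

What does the dispersion term contribute? Single points with the term left out yield a barrier of 25.0 kcal/mol in electronic energy above the separated molecules at B3LYP/def2-SVP//B3LYP-D3(BJ)/def2-SVP in the gas phase. Stated as a shift, at B3LYP-D3(BJ)/def2-SVP, in electronic energy, the D3(BJ) dispersion term lowers the barrier, counted from the separated molecules, by 9.4 kcal/mol. The product side then comes with a 2.6 kcal/mol reaction energy in electronic energy between the separate, relaxed molecules of the two sides at B3LYP/def2-SVP//B3LYP-D3(BJ)/def2-SVP in the gas phase.

What does the other basis set do with the dispersion term kept? Here the result is a barrier of 15.1 kcal/mol in electronic energy above the separated molecules at B3LYP-D3(BJ)/6-31G(d)//B3LYP-D3(BJ)/def2-SVP in the gas phase. Going from B3LYP-D3(BJ)/def2-SVP to B3LYP-D3(BJ)/6-31G(d)//B3LYP-D3(BJ)/def2-SVP, in electronic energy in the gas phase, moves the barrier, counted from the separated molecules, by 0.5 kcal/mol, which counts as about the same. The accompanying balance is a -8.3 kcal/mol reaction energy in electronic energy between the separate, relaxed molecules of the two sides at B3LYP-D3(BJ)/6-31G(d)//B3LYP-D3(BJ)/def2-SVP in the gas phase.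

Which numbers come with the next name on the same structures? This level returns a barrier of 11.5 kcal/mol in electronic energy above the separated molecules at PBE0-D3(BJ)/def2-SVP//B3LYP-D3(BJ)/def2-SVP in the gas phase. Going from B3LYP-D3(BJ)/def2-SVP to PBE0-D3(BJ)/def2-SVP//B3LYP-D3(BJ)/def2-SVP, in electronic energy in the gas phase, lowers the barrier, counted from the separated molecules, by 4.1 kcal/mol. For the product it has a -15.3 kcal/mol reaction energy in electronic energy between the separate, relaxed molecules of the two sides at PBE0-D3(BJ)/def2-SVP//B3LYP-D3(BJ)/def2-SVP in the gas phase.

And the two remaining levels? One of them has a barrier of 18.5 kcal/mol in electronic energy above the separated molecules at M06-2X/def2-TZVP//B3LYP-D3(BJ)/def2-SVP in the gas phase. Going from B3LYP-D3(BJ)/def2-SVP to M06-2X/def2-TZVP//B3LYP-D3(BJ)/def2-SVP, in electronic energy in the gas phase, raises the barrier, counted from the separated molecules, by 2.9 kcal/mol. Its balance is a -8.9 kcal/mol reaction energy in electronic energy between the separate, relaxed molecules of the two sides at M06-2X/def2-TZVP//B3LYP-D3(BJ)/def2-SVP in the gas phase. At the other we meet a barrier of 17.8 kcal/mol in electronic energy above the separated molecules at ωB97M-V/def2-TZVP//B3LYP-D3(BJ)/def2-SVP in the gas phase, beside a -13.3 kcal/mol reaction energy in electronic energy between the separate, relaxed molecules of the two sides at ωB97M-V/def2-TZVP//B3LYP-D3(BJ)/def2-SVP in the gas phase. Going from B3LYP-D3(BJ)/def2-SVP to ωB97M-V/def2-TZVP//B3LYP-D3(BJ)/def2-SVP, in electronic energy in the gas phase, raises the barrier, counted from the separated molecules, by 2.2 kcal/mol.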